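Four bonds are at stake in `CCC[CH2:7][OH:9].Fc1cccc([CH:5]=[O:6])c1>>CCC[CH:7]=[O:9].Fc1cccc([CH2:5][OH:6])c1`: H7-C5 and H9-O6 have to form, H7-C7 and O9-H9 have to break. H7 moves from C7 to C5, and H9 moves from O9 to O6. On the left, C7 carries a propyl chain and the hydroxyl oxygen O9. C5 is the carbonyl carbon on a benzene ring that also bears a fluorine, and O6 is its oxygen. On the right, C7-O9 rises to a double bond and C5-O6 drops to a single bond. The alcohol on the left becomes an aldehyde, and the aldehyde becomes an alcohol. I commit to that reading of the drawing and move on.

As drawn, from left to right, this step is an uncatalysed transfer of two hydrogens from an alcohol to a carbonyl group.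

I have one saddle point for this step. It and the minima on both sides were optimised at B3LYP-D3(BJ)/def2-SVP. Every other level here is a single point on those geometries. What does a change of basis set alone do to the barrier? What does a change of functional alone do? What do both changes at once do? And how high is the barrier at each level?

I fix the convention now: unless something else is named, an energy here is an electronic energy at B3LYP-D3(BJ)/def2-SVP in the gas phase and a barrier is counted from the separated molecules.

I take the shifts before the barriers. I begin with the basis set and keep the functional: going from B3LYP-D3(BJ)/def2-SVP to B3LYP-D3(BJ)/def2-TZVP//B3LYP-D3(BJ)/def2-SVP, in electronic energy in the gas phase, raises the barrier, counted from the separated molecules, by 4.5 kcal/mol. Next I keep the home basis set and change the functional: going from B3LYP-D3(BJ)/def2-SVP to PBE0-D3(BJ)/def2-SVP//B3LYP-D3(BJ)/def2-SVP, in electronic energy in the gas phase, lowers the barrier, counted from the separated molecules, by 2.4 kcal/mol. Then I change both: going from B3LYP-D3(BJ)/def2-SVP to PBE0-D3(BJ)/def2-TZVP//B3LYP-D3(BJ)/def2-SVP, in electronic energy in the gas phase, moves the barrier, counted from the separated molecules, by 0.9 kcal/mol: the two values count as about the same.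

Now the barriers themselves, in the same order. The reference for all three shifts is a barrier of 20.6 kcal/mol in electronic energy above the separated molecules at B3LYP-D3(BJ)/def2-SVP in the gas phase. With the basis-set change, the step has a barrier of 25.1 kcal/mol in electronic energy above the separated molecules at B3LYP-D3(BJ)/def2-TZVP//B3LYP-D3(BJ)/def2-SVP in the gas phase. With the change of functional, the step has a barrier of 18.2 kcal/mol in electronic energy above the separated molecules at PBE0-D3(BJ)/def2-SVP//B3LYP-D3(BJ)/def2-SVP in the gas phase. With both changes at once, the step has a barrier of 21.5 kcal/mol in electronic energy above the separated molecules at PBE0-D3(BJ)/def2-TZVP//B3LYP-D3(BJ)/def2-SVP in the gas phase.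

The two ends of the path remain. How far apart do the separated molecules of the two sides lie at each level? I keep the order and start from the home level again. The reference here is a reaction energy of 2.4 kcal/mol in electronic energy between the separate, relaxed molecules of the two sides at B3LYP-D3(BJ)/def2-SVP in the gas phase. With the basis-set change, the step has a reaction energy of 2.5 kcal/mol in electronic energy between the separate, relaxed molecules of the two sides at B3LYP-D3(BJ)/def2-TZVP//B3LYP-D3(BJ)/def2-SVP in the gas phase. With the change of functional, the step has a reaction energy of 1.8 kcal/mol in electronic energy between the separate, relaxed molecules of the two sides at PBE0-D3(BJ)/def2-SVP//B3LYP-D3(BJ)/def2-SVP in the gas phase. With both changes at once, the step has a reaction energy of 1.9 kcal/mol in electronic energy between the separate, relaxed molecules of the two sides at PBE0-D3(BJ)/def2-TZVP//B3LYP-D3(BJ)/def2-SVP in the gas phase.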